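The question: for the step `C[Si](C)(C)[N:7]=[N+:1]=[N-:9].c1coc(C[C:4]#[CH:8])n1>>C[Si](C)(C)[n:7]1[n:1][n:9][cH:8][c:4]1Cc1ncco1`, how far does the barrier of this one saddle point differ from level to level when the geometries stay fixed?

Two bonds have to be made, N7-C4 and N9-C8, and the drawing shows no bond broken outright. N7-N1, N1-N9 and C4-C8 stay joined in the product ring, and their computed orders go down along the path. As drawn, from left to right, this step is a 1,3-dipolar cycloaddition of an azide to an alkyne.

The structures show what has to meet. The azide is a chain of three nitrogens, N7, N1 and N9, with the formal plus charge on N1 and the formal minus charge on N9. N7 carries the trimethylsilyl group. The alkyne is terminal: C8 carries its hydrogen, and C4 carries a methylene group that leads to a five-membered ring of one oxygen, one nitrogen and three carbons. That ring is drawn alike on both sides. N7 ends up bonded to C4, so the trimethylsilyl group and the methylene group stand on neighbouring atoms of the new ring. At the saddle point the reacting atoms form a ring of five atoms.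

The saddle point and the minima on both sides were optimised at B3LYP-D3(BJ)/def2-SVP, and every other level here is a single point on those geometries. What does going to PBE0-D3(BJ)/def2-SVP do to the barrier? What does going to PBE0-D3(BJ)/def2-TZVP do, and what does going to ωB97X-D/def2-TZVP do? And how far apart do the reaction energies of these levels lie?

The setting, unless another is named: electronic energy, B3LYP-D3(BJ)/def2-SVP, the gas phase, with a barrier measured from the separated molecules.

Each shift is counted from the level of the geometry. The first move exchanges the density functional and keeps the basis set. From B3LYP-D3(BJ)/def2-SVP to PBE0-D3(BJ)/def2-SVP//B3LYP-D3(BJ)/def2-SVP the barrier, counted from the separated molecules, moves by 0.1 kcal/mol: the two values count as about the same; both barriers are in electronic energy in the gas phase. The second move keeps that density functional and exchanges the basis set. From B3LYP-D3(BJ)/def2-SVP to PBE0-D3(BJ)/def2-TZVP//B3LYP-D3(BJ)/def2-SVP the barrier, counted from the separated molecules, rises by 4.4 kcal/mol; both barriers are in electronic energy in the gas phase. The third move brings a different density functional on the basis set of the second. From B3LYP-D3(BJ)/def2-SVP to ωB97X-D/def2-TZVP//B3LYP-D3(BJ)/def2-SVP the barrier, counted from the separated molecules, rises by 9.1 kcal/mol; both barriers are in electronic energy in the gas phase.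

Now the barriers themselves, in the same order of levels. The calculation gives the step a barrier of 12.6 kcal/mol at B3LYP-D3(BJ)/def2-SVP in the gas phase, in electronic energy, above the separated molecules. Next comes a barrier of 12.7 kcal/mol at PBE0-D3(BJ)/def2-SVP//B3LYP-D3(BJ)/def2-SVP in the gas phase, in electronic energy, above the separated molecules. The third entry is a barrier of 17.0 kcal/mol at PBE0-D3(BJ)/def2-TZVP//B3LYP-D3(BJ)/def2-SVP in the gas phase, in electronic energy, above the separated molecules. The last entry is a barrier of 21.7 kcal/mol at ωB97X-D/def2-TZVP//B3LYP-D3(BJ)/def2-SVP in the gas phase, in electronic energy, above the separated molecules.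

There remain the two ends of the step, the reactants `C[Si](C)(C)N=[N+]=[N-]` and `C#CCc1ncco1` on one side and the product `C[Si](C)(C)n1nncc1Cc1ncco1` on the other. The computed starting value is a reaction energy of -71.1 kcal/mol at B3LYP-D3(BJ)/def2-SVP in the gas phase, in electronic energy, between the separate, relaxed molecules of the two sides. Next stands a reaction energy of -79.4 kcal/mol at PBE0-D3(BJ)/def2-SVP//B3LYP-D3(BJ)/def2-SVP in the gas phase, in electronic energy, between the separate, relaxed molecules of the two sides. The third value is a reaction energy of -71.9 kcal/mol at PBE0-D3(BJ)/def2-TZVP//B3LYP-D3(BJ)/def2-SVP in the gas phase, in electronic energy, between the separate, relaxed molecules of the two sides. The series closes with a reaction energy of -68.7 kcal/mol at ωB97X-D/def2-TZVP//B3LYP-D3(BJ)/def2-SVP in the gas phase, in electronic energy, between the separate, relaxed molecules of the two sides.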